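On the board we have two molecules, shown with their labels in `C/[N+:6]([O-:8])=[CH:7]/c1ccc(Cl)cc1.C/[CH:1]=[CH:3]/C=O>>C[N:6]1[O:8][C@@H:3](C=O)[C@H:1](C)[C@@H:7]1c1ccc(Cl)cc1`. One is a nitrone: a methyl group on a positively charged nitrogen, a negatively charged oxygen, and a double bond to a carbon that carries a chlorophenyl ring. The other is an enal, a methyl-bearing alkene joined to an aldehyde group. A five-membered ring closes: C7-C1 forms and O8-C3 forms. In the calculation, where the path begins, the two partners lie side by side in one complex.

The IAO charges on the labelled atoms, at B3LYP-D3(BJ)/def2-SVP, in e, each at the reactant end of the path, at the transition state and at the product end: C7 -0.09, -0.04, -0.01; N6 0.28, 0.17, -0.07; O8 -0.50, -0.38, -0.34; C1 -0.05, -0.12, -0.11; C3 -0.20, -0.14, 0.03.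

N6 is the nitrogen drawn with the formal positive charge, holding the methyl group between the oxygen and the benzylic carbon, and among the labelled atoms N6 has become more negative by 0.11 e on the way to the transition state, more than any other. O8 is its neighbour, the oxygen drawn with the formal negative charge and bonded to nitrogen alone on the reactant side; the largest shift toward positive charge among the labelled atoms on the way to the transition state is O8's: 0.12 e. About half of the shift in charge on the labelled atoms is done by the transition state.

Once more in the order reactant end of the path, transition state, product end, the bonds that change have these Wiberg orders (IAO basis, at B3LYP-D3(BJ)/def2-SVP): C7-C1 0.01, 0.51, 0.95; O8-C3 0.00, 0.31, 0.93; C7-N6 1.49, 1.21, 0.99; C1-C3 1.81, 1.35, 0.98; N6-O8 1.28, 1.26, 0.95.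

C7-C1 joins the carbon next to the chlorophenyl ring to the methyl-bearing alkene carbon, while O8-C3 joins the nitrone oxygen to the alkene carbon next to the aldehyde group. We read from the computed orders that of the bonds that form or break, C7-C1, which forms, has come furthest at the transition state, 54% of its change in bond order, and O8-C3, which forms, least, 33%. The Wiberg orders of an atom's own changing bonds, summed at the reactant end of the path, then at the transition state, then at the product end: N6 (C7-N6 and N6-O8): 2.77, 2.47, 1.94, with a value at the transition state that is neither its lowest nor its highest by as much as 0.10; O8 (O8-C3 and N6-O8): 1.28, 1.57, 1.88, with a value at the transition state that is neither its lowest nor its highest by as much as 0.10.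

For this endo approach of the enal to the nitrone, we get a barrier in electronic energy above the separated molecules at ωB97M-V/def2-TZVP//B3LYP-D3(BJ)/def2-SVP in the gas phase that comes to 15.0 kcal/mol.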